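Which groups sit on the reacting atoms of the step `CC(C)(C)O[C:8](=[CH2:5])[CH-:6][N+:2](C)=[CH2:1]>>CC(C)(C)O[C:8]1=[CH:6][N:2](C)[CH2:1][CH2:5]1`?

The step drawn here, read from left to right, is a 1,5-electrocyclisation of a C-vinyl azomethine ylide.

On N2 of the reactant stands a methyl group, and N2 carries the formal positive charge. N2 also bears a double bond to C1, a methylene end with hydrogens as its other substituents. C6, a carbon with one hydrogen, stands next to N2 and carries the formal negative charge. C8 is joined to C6 and bears a tert-butoxy group through its oxygen. C8 also holds a double bond to C5, the second methylene end.

How are these atoms linked? The five atoms C1, N2, C6, C8 and C5 make up an open chain, in that order, with C1 and C5 at its two ends. The methyl group and the tert-butoxy group stand on inner atoms of this chain, and the two ends bear hydrogens alone.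

Which bonds change? A new bond, C1-C5, forms between the two methylene ends. N2-C1 drops to a single bond. C8-C5 drops to a single bond. C6-C8 rises to a double bond.

What is new in the product? The product, `C[N:2]1[CH:6]=[C:8](OC(C)(C)C)[CH2:5][CH2:1]1`, holds a five-membered ring. Its nitrogen N2 is neutral and carries the methyl group. The tert-butoxy group stands on C8, at a ring double bond shared with C6, and C6 bears one hydrogen. C1 and C5 are now neighbouring ring methylene groups.

Electronic energies in the gas phase, barriers from the reactant at its lowest located minimum; both levels on geometries from B3LYP-D3(BJ)/def2-SVP.

From M06-2X/def2-TZVP to ωB97M-V/def2-TZVP this step's barrier goes from 11.0 kcal/mol to 9.5 kcal/mol: by -1.5 kcal/mol.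

For that change the class's median is -1.6 kcal/mol over 93 steps computed alike; eight of ten lie between -2.4 kcal/mol and -1.4 kcal/mol; this step lies inside that span.

Add the class's median to a barrier at M06-2X/def2-TZVP: in eight of ten or more of these steps the sum lay within 0.8 kcal/mol of the barrier at ωB97M-V/def2-TZVP; on a next step of the class allow for as much.

For this step the sum is 9.4 kcal/mol and the barrier at ωB97M-V/def2-TZVP 9.5 kcal/mol: 0.1 kcal/mol apart, within the allowance; with nothing added the two barriers lie 1.5 kcal/mol apart; this step is itself among the 93 steps counted.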